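`C/[CH:1]=[N:8]\[C:6](C)(N)[CH:9]=O`

Four atoms, C1, N8, C6 and C9, make up the ring in which the bonds change at the saddle point of `C/[CH:1]=[N:8]\[C:6](C)(N)[CH:9]=O>>C[CH:1](/[N:8]=[C:6](\C)N)[CH:9]=O`. The class of this step gathers steps that start from one molecule, drawn from two public data sets and recomputed at one level, in each of which, as here, a carbon-carbon bond forms, a carbon-carbon bond breaks, a carbon-nitrogen single bond becomes a double bond and a carbon-nitrogen double bond becomes a single bond. For the class it counts which bonds change and which of them share an atom, nothing else in the molecule; no member has more than 10 non-hydrogen atoms. The reactant, `C/[CH:1]=[N:8]\[C:6](C)(N)[CH:9]=O`, is an uncharged open-chain imine. Its double bond joins C1 to N8. C1 bears a methyl group and a hydrogen, while N8 carries no hydrogen and is singly bonded to C6. C6 has four non-hydrogen neighbours: N8, a methyl group, an amino group and C9. The amino nitrogen carries two hydrogens and stands on the same carbon as N8. C9 is the carbon of an aldehyde group and bears a hydrogen and a doubly bonded oxygen. In the step, the C6-C9 bond breaks and the new bond C9-C1 forms. C6-N8 rises to a double bond, and C1-N8 drops to a single bond. The two carbon-carbon bonds of the step share C9, and the two carbon-nitrogen bonds share N8. What is new in the product, `C/[C:6](N)=[N:8]\[CH:1](C)[CH:9]=O`, is an amidine unit centred on C6, whose double bond to N8 stands beside the amino group, and a saturated carbon at C1, which now bears the aldehyde group. The two barriers are taken from the minimum at the reactant end of the path; one level serves throughout, B3LYP-D3(BJ)/def2-SVP, for geometries and harmonic frequencies too; free energies are for an ideal gas at 1 atm, 298.15 K; in this class one molecule passes through the saddle point. Zero-point energy, thermal enthalpy and entropy all change on the way up; the first two changes, and minus the temperature times the third, make the electronic barrier a free energy of activation. In electronic energy the barrier is 58.9 kcal/mol, in free energy 57.4 kcal/mol: this step's correction comes to -1.5 kcal/mol. 139 steps counted for the class: a median correction of -2.2 kcal/mol, four in five between -4.0 kcal/mol and -0.6 kcal/mol; this step's correction lies inside that range. Taking 2.2 kcal/mol off the electronic barrier of each of these steps gave the one in free energy to within 1.8 kcal/mol in at least four cases in five: the margin to keep. Checked on this step itself: 56.7 kcal/mol from the rule, 57.4 kcal/mol from the calculation, a distance of 0.7 kcal/mol, inside the margin.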